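Two bonds change in `[H]/N=C(\C)[N+:5](C)([O-:6])[CH:9]=C>>[H]/N=C(\C)[N:5](C)[O:6][CH:9]=C`: C9-O6 forms and N5-C9 breaks. The class of this step gathers steps that start from one molecule, drawn from a public data set and recomputed alike, in each of which, as here, a carbon-oxygen bond forms and a carbon-nitrogen bond breaks. The sorting looks at the changing bonds and at which of them share an atom, at nothing beyond in the molecule; the members hold up to 10 non-hydrogen atoms. The starting molecule, `[H]/N=C(\C)[N+:5](C)([O-:6])[CH:9]=C`, is an amine oxide. Its nitrogen, N5, carries a formal positive charge and four substituents: a methyl group, the oxygen O6, the vinyl carbon C9, and an imine carbon that holds a methyl group of its own and a double bond to a nitrogen bearing hydrogen. O6 is bonded to N5 alone and carries the formal negative charge. C9 is the inner carbon of the vinyl group: it bears one hydrogen and a double bond to a terminal methylene carbon. O6 and C9 are both attached to N5, which places each of them one bond from that nitrogen and two bonds from each other. Both sides of the drawing hold the same atoms, one molecule on each side, and the vinyl group changes its attachment from nitrogen to oxygen. In the product, `[H]/N=C(\C)[N:5](C)[O:6][CH:9]=C`, O6 bridges N5 and C9, the formal charges are gone, and N5 bears three substituents. Gas phase, electronic energies, barriers from the minimum at the reactant end of the path; the geometries come from B3LYP-D3(BJ)/def2-SVP. At B3LYP/def2-SVP this step's barrier is 27.8 kcal/mol, at B3LYP-D3(BJ)/def2-SVP 29.2 kcal/mol: a move by +1.4 kcal/mol. Over 145 steps of the class, computed alike, that change has a median of +0.8 kcal/mol; its middle eight tenths run from +0.2 kcal/mol to +1.2 kcal/mol: this step lies over the upper end of that span. For a next step of this class computed alike, add the class's median to its barrier at B3LYP/def2-SVP and allow 0.6 kcal/mol either way for the barrier at B3LYP-D3(BJ)/def2-SVP: in the class itself that held for eight of ten or more of the steps. Taken as it is, this step's barrier at B3LYP/def2-SVP misses the one at B3LYP-D3(BJ)/def2-SVP by 1.4 kcal/mol; with the median added the sum reads 28.6 kcal/mol and misses by 0.6 kcal/mol: within the allowance; the allowance is the greater distance from the median to an end of the span, so a step past the end nearer the median may still lie within it. This step is one of the 145 steps counted.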